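Which groups sit on the reacting atoms of `CN(C)C(=O)[CH-:4][S@+:5](C)[CH2:7][CH:1]=[CH2:6]>>CN(C)C(=O)[C@H:4]([CH2:6][CH:1]=[CH2:7])[S:5]C`?

The step drawn here, read from left to right, is a [2,3]-sigmatropic rearrangement of an allylic sulfonium or ammonium ylide.

What surrounds the sulfur? S5 bears a formal positive charge and three carbon groups: a methyl group, the methylene carbon C7, and C4. C4 bears the formal negative charge, one hydrogen and the carbonyl carbon of the dimethylamide group. The two formal charges therefore stand on neighbouring atoms, and the molecule as a whole is neutral. S5 is drawn as a stereocentre, and C4 is drawn with none.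

What does the allyl chain look like? C7 is bonded to S5 and to C1. C1 bears one hydrogen and a double bond to C6, a methylene end. Read along the atoms, the path from C4 to C6 runs through S5, C7 and C1, so three atoms lie between these two carbons. Neither molecule holds a ring.

Which bonds change? Four do. C6-C4 forms, linking the two ends of that path. C7-S5 breaks. C1-C7 rises to a double bond, and C6-C1 drops to a single bond. The bonds to the methyl group on S5 and those within the dimethylamide group stay as drawn.

What is new in `CN(C)C(=O)[C@H:4]([CH2:6][CH:1]=[CH2:7])[S:5]C`? C4 now bears C6 as a fourth group beside its hydrogen, S5 and the carbonyl carbon, and it is drawn as a stereocentre. S5 is a neutral sulfide sulfur with two carbon groups, and C7 is the new methylene end. Both formal charges are gone.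

On geometries from B3LYP-D3(BJ)/def2-SVP throughout: electronic energies in the gas phase, with barriers from the reactant at its lowest located minimum.

7.4 kcal/mol at B3LYP-D3(BJ)/def2-SVP, 14.1 kcal/mol at ωB97M-V/def2-TZVP: this step's barrier moves by +6.7 kcal/mol between the two.

For that change the class's median is +6.3 kcal/mol over 31 steps computed alike; eight of ten lie between +4.0 kcal/mol and +8.8 kcal/mol; this step lies inside that span.

In eight of ten or more of these steps the class's median, added to the barrier at B3LYP-D3(BJ)/def2-SVP, gave the barrier at ωB97M-V/def2-TZVP to within 2.5 kcal/mol: on a next step of the class computed alike allow for that much.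

This step's own sum, 13.7 kcal/mol, misses its barrier at ωB97M-V/def2-TZVP by 0.4 kcal/mol: within the allowance; taken as it is, the barrier at B3LYP-D3(BJ)/def2-SVP misses that at ωB97M-V/def2-TZVP by 6.7 kcal/mol; this step is itself among the 31 steps counted.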